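`C[C:5](N)=[O:2]` and `C/[N:1]=[CH:11]\N`. Those are the two starting molecules of the first reaction. `C/[N:8]=[C:9](\O)[C:12](C)=[CH2:6]`. That is the single starting molecule of the second reaction. I take them one at a time and commit to each reading.

The first reaction, the amide side. The molecule is acetamide. C5 is its carbonyl carbon. C5 carries a methyl group, an amino group and a double bond to O2. O2 is bonded to nothing else. Fixed. The partner is a formamidine with a methyl group on one nitrogen. N1 is the imine nitrogen. N1 bears that methyl group and holds a double bond to C11. C11 carries one hydrogen and an amino group. Fixed too.

What do these two make? `C[N:1]1[C:5](C)(N)[O:2][CH:11]1N`. I see a ring of four atoms. I walk round it: N1, C5, O2, C11, and back to N1. Now the bonds, one by one. N1-C5 forms. C11-O2 forms. Two bonds form, and they tie one molecule to the other. C5-O2 drops to a single bond. C11-N1 drops to a single bond. Every group rides along. C5 keeps its methyl group and its amino group and now has four single bonds. C11 keeps its hydrogen and its amino group. N1 keeps its methyl group. O2 was a carbonyl oxygen at the start. At the end O2 is a ring oxygen between C5 and C11. The product is drawn with single bonds throughout. New at the end: a ring with one nitrogen and one oxygen in it, and an amino group on each of its two carbons.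

Now the second reaction. Its molecule is a chain of four labelled atoms: N8, C9, C12, C6. N8 bears a methyl group and holds a double bond to C9. C9 carries a hydroxyl group and a single bond to C12. C12 carries a methyl group and a double bond to C6. C6 is a methylene carbon at the end of the chain. I count two double bonds with one single bond between them. One double bond is carbon-nitrogen, the other is carbon-carbon. Fixed.

The chain ends up like this: `C[N:8]1[CH2:6][C:12](C)=[C:9]1O`. Again a ring of four atoms. I walk round it: N8, C6, C12, C9, and back to N8. C6-N8 forms. One bond forms, and it links the two ends of the chain. C12-C6 drops to a single bond. C9-C12 rises to a double bond. C9-N8 drops to a single bond. The groups ride along here too. The hydroxyl group is still on C9. One methyl group is still on C12, the other on N8. C6 keeps both hydrogens and is now a ring methylene between N8 and C12. New at the end: a ring with one nitrogen in it and one carbon-carbon double bond, with the hydroxyl group and a methyl group on the two carbons of that double bond.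

Now side by side, read off the drawings. Both reactions end in a ring of four atoms. Both rings hold a nitrogen that bears a methyl group. Both start from a carbon-nitrogen double bond that is drawn single at the end. In both, the imine nitrogen takes a new bond to carbon. In both, every atom of the start is still there at the end, and every hydrogen is where it was. Then the other column. The first reaction puts its oxygen into the ring; the second reaction leaves its oxygen outside, in the hydroxyl group. The first ring has two carbons, the second ring three. The first product has single bonds throughout; the second product holds one double bond, in a new place. The first reaction has amino groups, the second has none. The first reaction joins atoms of separate molecules; the second reaction joins the ends of one chain.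

Counting what goes in, two molecules go into the first reaction, one into the second reaction; in neither is a hydrogen among the atoms whose bonds form or break. The first reaction's barriers are counted from the separated molecules, the second's from the minimum at the reactant end of the path; all stand at ωB97M-V/def2-TZVP on geometries from B3LYP-D3(BJ)/def2-SVP in the gas phase. A frequency calculation at B3LYP-D3(BJ)/def2-SVP gives the zero-point and thermal terms; the temperature is 298.15 K. For the first reaction, in kcal/mol: 37.4 in electronic energy, 39.7 with zero-point energy, 38.3 as an enthalpy, 53.3 as a free energy (harmonic, 1 atm), 51.4 as a free energy (low modes after Grimme, 1 M). For the second reaction, in kcal/mol: 51.6 in electronic energy, 50.2 with zero-point energy, 50.0 as an enthalpy, 50.7 as a free energy (harmonic, 1 atm), 50.4 as a free energy (low modes after Grimme, 1 M). From 1 atm to 1 M: the first reaction's free-energy barrier, in which two molecules become one saddle point, falls by 1.9 kcal/mol at 298.15 K (RT ln 24.46); the second reaction's, in which one species goes in, stays as it is. What is left of the last step once the standard state is set aside, about 0.0 in the first reaction and about -0.4 kcal/mol in the second, is the low modes' treatment after Grimme.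

Two molecules go into one ring, one molecule into the other, and going from enthalpy to free energy (harmonic, 1 atm) moves the first reaction's barrier by +15.0 and the second reaction's by +0.7 kcal/mol: the first reaction's step is the higher by 14.3 kcal/mol. The first reaction's step from enthalpy to free energy (harmonic, 1 atm), +15.0 kcal/mol, by its parts: +10.8 from translation, +5.9 from rotation, -1.7 kcal/mol from vibrations. The second reaction: translation 0.0, rotation 0.0, vibrations +0.7 kcal/mol: together the step of +0.7 kcal/mol from enthalpy to free energy (harmonic, 1 atm). With two molecules that are one structure at the saddle point in the first reaction, and one molecule that is still one structure at its saddle point in the second, of the two steps from enthalpy to free energy, the motion of whole molecules (translation and rotation) gives +16.7 in the first reaction and 0.0 kcal/mol in the second reaction: in the first reaction the vibrations give back a part of what the lost motion costs. Of my two ring closures, as in 100 of 100 pairs of this kind, the reaction from two molecules has the higher step from enthalpy to free energy. Two molecules that move and turn freely become one structure at the saddle point; motions of whole molecules become vibrations, entropy is lost, and at 298.15 K that loss raises the free-energy barrier. Next I place the amide and amidine pair among its kin: +15.0 kcal/mol is the first reaction's step from enthalpy to free energy (harmonic, 1 atm); the 346 reactions from two molecules, with no hydrogen among the atoms whose bonds form or break, whose changing bonds close a ring of four, have a median of +13.6, with the first tenth at +12.3 and the last at +14.9 kcal/mol: it lies above the last. The chain has kin of its own: +0.7 kcal/mol is the second reaction's step from enthalpy to free energy (harmonic, 1 atm); the 2,894 reactions from one molecule, with no hydrogen among the atoms whose bonds form or break, whose changing bonds close a ring of four, have a median of +0.8, with the first tenth at -0.8 and the last at +1.9 kcal/mol: it lies between the two tenths. Both rings side by side once again: in electronic energy the second reaction's barrier is the higher by 14.2 kcal/mol; in free energy (low modes after Grimme, 1 M) the two lie within 1.0 kcal/mol of each other: the gap has closed to within that mark.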